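A: The forecaster had the drawn structures, the bonds that change, the level and the medium, and it had no number from the calculation. This is the step it looked at: `C[C:3]1(O)[C:5](=[CH2:1])C=N[CH:8]1[NH2:4]>>[H]\[N:4]=[CH:8]/N=C\[C:5]([CH3:1])=[C:3](/C)O`.

B: Walk me through the reactant as drawn.

A: The ring has five atoms: C3, C5, a carbon double-bonded to the ring nitrogen, that nitrogen, and C8. C3 carries a methyl group and a hydroxyl group. C5 carries the exocyclic methylene carbon C1. C8 carries an amino group, whose nitrogen is N4, and H4 is one of the hydrogens on N4.

B: What has to happen to reach the product?

A: H4 moves from N4 to C1, so N4-H4 breaks and C1-H4 forms. C3-C8 breaks as well, and the ring opens. C8-N4 rises to a double bond, C3-C5 rises to a double bond, and C1-C5 drops to a single bond. The reacting atoms C1, C5, C3, C8, N4 and H4 form a ring of six atoms at the transition state. The product is an open chain, with a methyl group on C5 and the hydroxyl group on the new double bond at C3.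

B: What did the forecaster make of that?

A: The forecaster reasoned that all of this would happen in one cyclic motion. It expected a strong carbon-carbon sigma bond and a nitrogen-hydrogen bond to break at once, and it argued that this demand should set the height of the barrier. The forecaster thought that the nitrogen donor and the conjugated product should bring the barrier down a bit.

B: And the geometry it anticipated?

A: The forecaster pictured the hydrogen transfer as partway along at the transition state. It expected C1-H4 to be somewhat longer than a normal carbon-hydrogen bond. It expected C3-C8 to be stretched past bonding distance and still unsevered. The transition state should be central, since bond making and bond breaking would both be partly advanced.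

B: Then to the energies. How high is the climb?

A: First the convention: energies are given in electronic energy at ωB97M-V/def2-TZVP//B3LYP-D3(BJ)/def2-SVP in the gas phase, unless something else is named, and a barrier is counted from the minimum at the reactant end of the path. Between the two ends of the path the calculation gives a reaction energy of 13.7 kcal/mol in electronic energy between the minima at the two ends of the path at ωB97M-V/def2-TZVP//B3LYP-D3(BJ)/def2-SVP in the gas phase. The climb to the transition state comes out as a barrier of 69.7 kcal/mol in electronic energy above the minimum at the reactant end of the path at ωB97M-V/def2-TZVP//B3LYP-D3(BJ)/def2-SVP in the gas phase. The blind forecast of 36.0 kcal/mol for the barrier in electronic energy above the minimum at the reactant end of the path at ωB97M-V/def2-TZVP//B3LYP-D3(BJ)/def2-SVP in the gas phase lies 33.7 kcal/mol under the calculated value.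

B: Now the geometry, beginning with the hydrogen's new partner.

A: The finished bond in the product is C1-H4 at 1.11 Å at the product end of the path. The optimised transition state has C1-H4 at 1.61 Å at the transition state. The forecast of 1.45 Å for C1-H4 is 0.16 Å shorter than the calculated value.

B: And the bond that the hydrogen leaves?

A: The path starts with N4-H4 at 1.02 Å at the reactant end of the path and reaches N4-H4 at 1.20 Å at the transition state.

B: The ring bond?

A: It starts as C3-C8 at 1.57 Å at the reactant end of the path, and the structure at the saddle has C3-C8 at 2.42 Å at the transition state. The forecast of 2.15 Å for C3-C8 is 0.27 Å shorter than the calculated value.

B: What do the atoms of the transfer carry?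

A: A word on the terms: the charges are IAO charges and the bond orders are of Wiberg's kind, in the IAO basis, at B3LYP-D3(BJ)/def2-SVP. The methylene carbon begins with -0.28 e on C1 at the reactant end of the path and arrives at -0.43 e on C1 at the transition state. The migrating hydrogen begins with 0.24 e on H4 at the reactant end of the path and arrives at 0.18 e on H4 at the transition state.

B: How far has each bond come?

A: The three bonds that form or break appear as C1-H4 with a bond order of 0.32, N4-H4 with a bond order of 0.59 and C3-C8 with a bond order of 0.22. The bonds that only change order appear as C8-N4 with a bond order of 1.36, C3-C5 with a bond order of 1.38 and C1-C5 with a bond order of 1.32. C1-H4 has covered 34% of the way to its product bond order. N4-H4 has covered 36% of the way to its product bond order. C3-C8 has covered 76% of the way to its product bond order.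

B: In what sequence do they move?

A: Along the path the bonds change in one stage. Along the path C3-C8 changes before N4-H4, and along the path C1-H4 lags behind C3-C8. Along the path N4-H4 and C1-H4 change together.

B: And the step as a whole?

A: The calculation assigns a synchronicity of 0.72 at the transition state. On average the three forming and breaking bonds stand at 49% of their change in bond order at the transition state. As for the position of the transition state on the path, the blind forecast that the transition state would be central holds: this is a central transition state.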